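Student: I keep seeing several numbers for one barrier, so which one is the barrier of this reaction?

Tutor: Start with what is drawn: `CC(C)(C)[N+:6](=[CH2:9])[O-:2].CC(=O)O[CH:7]=[CH2:3]>>CC(=O)O[C@H:7]1[O:2][N:6](C(C)(C)C)[CH2:9][CH2:3]1`. On the left, N6 carries a tert-butyl group and a formal positive charge. O2, bonded to N6, carries a formal negative charge, and C9 is a methylene end double-bonded to N6. In the other molecule, C7 bears the acetoxy group and C3 is a methylene end. As drawn, from left to right, this step is a 1,3-dipolar cycloaddition of a nitrone to an alkene. C9-C3 forms and O2-C7 forms. C9-N6 drops to a single bond, and so does C3-C7. The product has a ring of five atoms: O2, N6, C9, C3 and C7. At the transition state the reacting atoms form a ring of five atoms, and the shape is exo, with acetoxy as the reference group.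

How high is the saddle point? Does its height depend on the kind of energy quoted? And from where is it counted?

Let us fix a convention: energies are given in electronic energy at ωB97M-V/def2-TZVP//B3LYP-D3(BJ)/def2-SVP in the gas phase and a barrier is counted from the separated molecules, unless something else is named. The calculation gives a 10.3 kcal/mol barrier in electronic energy above the separated molecules at ωB97M-V/def2-TZVP//B3LYP-D3(BJ)/def2-SVP in the gas phase.

Now take the kinds of energy one at a time. Zero-point energy is the vibrational energy that a molecule holds even in its lowest vibrational state. Including it brings an 11.9 kcal/mol barrier in electronic energy with zero-point energy above the separated molecules at ωB97M-V/def2-TZVP//B3LYP-D3(BJ)/def2-SVP in the gas phase. Enthalpy comes next, with an 11.2 kcal/mol barrier in enthalpy above the separated molecules at ωB97M-V/def2-TZVP//B3LYP-D3(BJ)/def2-SVP in the gas phase. Free energy then appears as a 24.9 kcal/mol barrier in free energy (harmonic, 1 atm) above the separated molecules at ωB97M-V/def2-TZVP//B3LYP-D3(BJ)/def2-SVP in the gas phase. The treatment of the low modes is the next setting, and it brings a 25.8 kcal/mol barrier in free energy (low modes after Grimme, 1 atm) above the separated molecules at ωB97M-V/def2-TZVP//B3LYP-D3(BJ)/def2-SVP in the gas phase. The standard state is the final setting. With the harmonic treatment, the count stands at a 23.0 kcal/mol barrier in free energy (harmonic, 1 M) above the separated molecules at ωB97M-V/def2-TZVP//B3LYP-D3(BJ)/def2-SVP in the gas phase. With the Grimme treatment, it stands at a 23.9 kcal/mol barrier in free energy (low modes after Grimme, 1 M) above the separated molecules at ωB97M-V/def2-TZVP//B3LYP-D3(BJ)/def2-SVP in the gas phase.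

So far every count began at the separated molecules. The two partners also form a complex, and that minimum is a second starting point. From there the saddle point stands at an 18.1 kcal/mol barrier in electronic energy above the complex of the two partners at ωB97M-V/def2-TZVP//B3LYP-D3(BJ)/def2-SVP in the gas phase. The free-energy counterpart from that zero is a 19.8 kcal/mol barrier in free energy (low modes after Grimme, 1 M) above the complex of the two partners at ωB97M-V/def2-TZVP//B3LYP-D3(BJ)/def2-SVP in the gas phase.

How far apart do the two zeros lie? Counted from the complex of the two partners the barrier in electronic energy at B3LYP-D3(BJ)/def2-SVP in the gas phase is 10.9 kcal/mol higher than counted from the separated molecules. The depth of the complex is no sharp number here: in a double-zeta basis close partners borrow each other's basis functions, and that lowers both the complex and the transition state by a few kcal/mol against the separated molecules.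

Now to where the step leads. The step has a reaction energy of -23.7 kcal/mol in electronic energy between the minima at the two ends of the path at B3LYP-D3(BJ)/def2-SVP in the gas phase. The path has a reaction energy of -31.2 kcal/mol in electronic energy between the minima at the two ends of the path at ωB97M-V/def2-TZVP//B3LYP-D3(BJ)/def2-SVP in the gas phase.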